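`Cl[Si:5]Cl.Cc1ccc([SiH:6](C)C)cc1`

Start with what hangs on the two silicons. Si5 carries two chlorines and nothing else. Si6 carries two methyl groups, a para-tolyl ring and H6. The drawing is `Cl[Si:5]Cl.Cc1ccc([SiH:6](C)C)cc1>>Cc1ccc([Si:6](C)(C)[SiH:5](Cl)Cl)cc1`. On the right, Si5 still has both chlorines and now holds the former H6 and Si6 as well, so Si5-Si6 forms, Si5-H6 forms and Si6-H6 breaks.

The step drawn here, read from left to right, is an insertion of a silylene into the Si-H bond of a hydrosilane.

The saddle point and the minima on both sides were optimised at B3LYP-D3(BJ)/def2-SVP, and every other level here is a single point on those structures. How high is the barrier at each level? How far apart do the levels put it? Unless something else is named, barriers are counted from the complex of the two partners and given in electronic energy, in the gas phase, at B3LYP-D3(BJ)/def2-SVP.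

Begin with the shifts, taking one functional after another and one basis set after another. The first single point stays on the basis set of the geometry. Going from B3LYP-D3(BJ)/def2-SVP to PBE0-D3(BJ)/def2-SVP//B3LYP-D3(BJ)/def2-SVP, in electronic energy in the gas phase, lowers the barrier, counted from the complex of the two partners, by 5.0 kcal/mol. Two levels then share a second basis set. Going from B3LYP-D3(BJ)/def2-SVP to M06-2X/6-311+G(d,p)//B3LYP-D3(BJ)/def2-SVP, in electronic energy in the gas phase, lowers the barrier, counted from the complex of the two partners, by 3.4 kcal/mol. On that same basis set with another functional, going from B3LYP-D3(BJ)/def2-SVP to ωB97X-D/6-311+G(d,p)//B3LYP-D3(BJ)/def2-SVP, in electronic energy in the gas phase, lowers the barrier, counted from the complex of the two partners, by 4.9 kcal/mol. Now the same functional meets a third basis set. Going from B3LYP-D3(BJ)/def2-SVP to ωB97X-D/def2-TZVP//B3LYP-D3(BJ)/def2-SVP, in electronic energy in the gas phase, lowers the barrier, counted from the complex of the two partners, by 6.5 kcal/mol. That third basis set also carries one last functional. Going from B3LYP-D3(BJ)/def2-SVP to ωB97M-V/def2-TZVP//B3LYP-D3(BJ)/def2-SVP, in electronic energy in the gas phase, lowers the barrier, counted from the complex of the two partners, by 5.0 kcal/mol.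

Now the barriers themselves, in the same order. In the calculation the step costs a barrier of 23.9 kcal/mol in electronic energy above the complex of the two partners at B3LYP-D3(BJ)/def2-SVP in the gas phase. Then the calculation has a barrier of 18.9 kcal/mol in electronic energy above the complex of the two partners at PBE0-D3(BJ)/def2-SVP//B3LYP-D3(BJ)/def2-SVP in the gas phase. The same saddle point next carries a barrier of 20.5 kcal/mol in electronic energy above the complex of the two partners at M06-2X/6-311+G(d,p)//B3LYP-D3(BJ)/def2-SVP in the gas phase. Next comes a barrier of 19.0 kcal/mol in electronic energy above the complex of the two partners at ωB97X-D/6-311+G(d,p)//B3LYP-D3(BJ)/def2-SVP in the gas phase. The step then shows a barrier of 17.4 kcal/mol in electronic energy above the complex of the two partners at ωB97X-D/def2-TZVP//B3LYP-D3(BJ)/def2-SVP in the gas phase. Closing the row stands a barrier of 18.9 kcal/mol in electronic energy above the complex of the two partners at ωB97M-V/def2-TZVP//B3LYP-D3(BJ)/def2-SVP in the gas phase.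

What separates the two ends of the path? The levels come in the same order again. The calculation starts with a reaction energy of -25.1 kcal/mol in electronic energy between the minima at the two ends of the path at B3LYP-D3(BJ)/def2-SVP in the gas phase. Then stands a reaction energy of -29.6 kcal/mol in electronic energy between the minima at the two ends of the path at PBE0-D3(BJ)/def2-SVP//B3LYP-D3(BJ)/def2-SVP in the gas phase. Next comes a reaction energy of -27.1 kcal/mol in electronic energy between the minima at the two ends of the path at M06-2X/6-311+G(d,p)//B3LYP-D3(BJ)/def2-SVP in the gas phase. The step then shows a reaction energy of -30.5 kcal/mol in electronic energy between the minima at the two ends of the path at ωB97X-D/6-311+G(d,p)//B3LYP-D3(BJ)/def2-SVP in the gas phase. After that the calculation has a reaction energy of -31.0 kcal/mol in electronic energy between the minima at the two ends of the path at ωB97X-D/def2-TZVP//B3LYP-D3(BJ)/def2-SVP in the gas phase. Closing the row stands a reaction energy of -27.0 kcal/mol in electronic energy between the minima at the two ends of the path at ωB97M-V/def2-TZVP//B3LYP-D3(BJ)/def2-SVP in the gas phase.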